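Which bonds change in the rearrangement `CC(C)[C:6](=O)[C@:8]1(C)[CH:2]=[CH:5][CH:9]=[CH:1]1>>CC(C)[C:6](=O)[C@H:2]1[C:8](C)=[CH:1][CH:9]=[CH:5]1`, and how high is its barrier?

The reactant is a cyclopentadiene, with a ring of five carbon atoms. One ring carbon, C8, is quaternary: it carries a methyl group and an isobutyryl group, whose carbonyl carbon is C6. The ring neighbours of C8 are C2 and C1. Each of these two carries one hydrogen and stands at the end of a ring double bond: C2 is double-bonded to C5, and C1 to C9. The single bond C5-C9 links the two double bonds, and C5 and C9 carry one hydrogen each.

In the product the isobutyryl group stands on C2, beside the hydrogen of that carbon, and C8 carries the methyl group alone. So C6-C8 breaks and C6-C2 forms in the same step. The five ring atoms stay joined in the same sequence, and the carbonyl group and the isopropyl group on C6 stay as drawn.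

The double bonds have to change places with the group. C2 becomes the saturated ring carbon, so C2-C5 drops to a single bond. C8 has given up its bond to C6, and C8-C1 rises to a double bond. C9-C1 drops to a single bond, and C5-C9 rises to a double bond. The product is therefore again a cyclopentadiene, with C2 as its saturated carbon and with the methyl group on C8, a doubly bonded ring carbon directly attached to C2.

How high is the barrier to this transfer of C6 from C8 to C2?

Each number in a solvent rests on single points at the gas-phase geometries, in electronic energy at B3LYP-D3(BJ)/def2-SVP, and is set against the gas phase; the barrier is counted from the minimum at the reactant end of the path; up to 0.5 kcal/mol counts as about the same.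

The calculation finds a barrier of 18.4 kcal/mol in the gas phase.

In the conductor-like model acetonitrile raises the barrier by 0.8 kcal/mol and toluene raises it by 0.4 kcal/mol: the second counts as about the same as in the gas phase.

In SMD acetonitrile raises the barrier by 0.6 kcal/mol and toluene raises it by 0.2 kcal/mol: the second counts as about the same as in the gas phase.

The conductor-like model and SMD lie within 0.5 kcal/mol of each other in the barrier, for each solvent.

By charge is meant the IAO charge.

The labelled atoms are C6, the carbonyl carbon of the isobutyryl group, and the five ring carbons C8, C2, C5, C9 and C1; at them C6-C8 breaks, C6-C2 forms, C8-C1 and C5-C9 rise to double bonds, and C2-C5 and C9-C1 drop to single bonds.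

Signs aside, the labelled atoms bear about as much charge at the transition state as at the reactant end of the path.

In every 100 steps computed alike whose labelled atoms bear about as much charge, signs aside, at the transition state, acetonitrile in the conductor-like model lowers the barrier in 46, raises it in 18 and leaves it about the same in 36: this step belongs to the 18 with the higher barrier; in SMD acetonitrile raises this step's barrier.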